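Notes to self on this fragmentation, read off the drawing: `C[N:7](O)[CH2:6][CH:1](O)[C:3](=O)O>>O[CH:1]=[CH2:6].C[N:7](O)[C:3](=O)O`. In the reactant `C[N:7](O)[CH2:6][CH:1](O)[C:3](=O)O`, N7 carries a methyl group and a hydroxyl group and is bonded to the methylene carbon C6. C6 is bonded to C1, which bears a hydroxyl group and the carboxyl carbon C3. C3 has its carbonyl oxygen and its acid hydroxyl. On the product side stand `C=CO` and `CN(O)C(=O)O`.

Bookkeeping of the bonds. N7-C3 forms. C1-C3 breaks. C6-N7 breaks. C1-C6 rises to a double bond. The reacting atoms N7, C6, C1 and C3 make a ring of four atoms at the transition state.

What one would expect with only the drawing in hand: the forecaster reasoned that a four-membered ring of reacting atoms allows poor orbital overlap, so that a neutral rearrangement of this kind should be costly. It thought that the carbonyl at C3 would accept the incoming nitrogen readily, and that the hydroxyl on C1 would ease the loss of C1-C3. The forecaster judged that these helpers should keep the barrier from being extreme. For the geometry, the forecaster argued that attack of nitrogen on a carbonyl carbon would build the new bond before the old ones are given up. It therefore expected a fairly short N7-C3 contact beside a stretched C6-N7. Counted by share of bond-order change, the forecaster expected N7-C3 to be further along than C6-N7.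

The RGD1 data set gives the saddle point and the energies: electronic energies at B3LYP-D3/TZVP in the gas phase, each side as the set optimised it, each molecule on its own. Ours, on the set's geometries, are the bond orders (Wiberg, IAO basis) and the IAO charges, at B3LYP-D3(BJ)/def2-SVP. The set assigned the saddle point to this reaction with a trained classifier, and it reports no path followed from it at a DFT level.

How long are the three ring bonds at the saddle point? The optimised structure has N7-C3 at 1.57 Å and C1-C3 at 1.92 Å and C6-N7 at 2.11 Å at the transition state. For the new bond, the forecast of 1.85 Å for N7-C3 came out 0.28 Å too long. The nitrogen's old bond to the methylene carbon: the forecast of 2.05 Å for C6-N7 came out 0.06 Å too short, which counts as a hit.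

How far has each bond come? In shares of bond-order change, N7-C3 has made 66% of its change in bond order, and C6-N7 has made 64% of its change in bond order. The blind forecast that N7-C3 would be further along than C6-N7 at the transition state does not hold: at the transition state, N7-C3 and C6-N7 are about equally far along. For the carbon-carbon bond that goes, C1-C3 has made 52% of its change in bond order at the transition state. The ring's fourth side shows up as C1-C6 with a bond order of 1.33. Over the whole ring, on average the three forming and breaking bonds stand at 61% of their change in bond order, and this is a late transition state.

Now the energies. The calculation finds a barrier of 62.0 kcal/mol above the reactant. On that height, the blind forecast of 44.0 kcal/mol for the barrier came out 18.0 kcal/mol too low. Setting the two sides against each other gives a 16.9 kcal/mol reaction energy. For the back reaction there is a reverse barrier above the separate products that comes to 45.1 kcal/mol.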